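We write the step on the board as `N#CC[N:4]=[N+:1]=[N-:9].COc1cccc([C:5]#[C:7]C)c1>>COc1cccc(-[c:5]2[n:9][n:1][n:4](CC#N)[c:7]2C)c1`. On the azide, N4 carries the cyanomethyl group, N1 stands in the middle of the chain with its formal plus charge, and N9 is the terminal nitrogen with its formal minus charge. On the alkyne, C5 carries the aryl ring, whose methoxy group stands meta to the triple bond, and C7 carries a methyl group. Two bonds form, N4-C7 and N9-C5. In the product these atoms belong to a five-membered ring, with the methyl group on C7 next to the cyanomethyl group on N4, and the aryl ring on C5 next to N9.

As drawn, from left to right, this step is a 1,3-dipolar cycloaddition of an azide to an alkyne.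

Now to the geometries. We take the saddle point and the minima on both sides as optimised at B3LYP-D3(BJ)/def2-SVP in gas phase, and every other level here is a single point on those geometries. At the saddle point the reacting atoms form a ring of five atoms. Two questions stay open on the board. How high is the barrier at the geometry's own level? And what does each other level give for the barrier and the reaction energy, and how far does each stand from the geometry's own level?

Unless the sentence names something else, read every energy as electronic energy at B3LYP-D3(BJ)/def2-SVP in the gas phase and every barrier as measured from the separated molecules. For the climb, the calculation gives a barrier of 14.8 kcal/mol at B3LYP-D3(BJ)/def2-SVP in the gas phase, in electronic energy, above the separated molecules. Between the two ends of the step we have a reaction energy of -73.6 kcal/mol at B3LYP-D3(BJ)/def2-SVP in the gas phase, in electronic energy, between the separate, relaxed molecules of the two sides.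

We begin with the levels that share the basis set of the geometry's level. The first single point yields a barrier of 22.0 kcal/mol at B3LYP/def2-SVP//B3LYP-D3(BJ)/def2-SVP in the gas phase, in electronic energy, above the separated molecules. For the whole step it yields a reaction energy of -65.3 kcal/mol at B3LYP/def2-SVP//B3LYP-D3(BJ)/def2-SVP in the gas phase, in electronic energy, between the separate, relaxed molecules of the two sides. Against our starting level, going from B3LYP-D3(BJ)/def2-SVP to B3LYP/def2-SVP//B3LYP-D3(BJ)/def2-SVP, in electronic energy in the gas phase, raises the barrier, counted from the separated molecules, by 7.2 kcal/mol.

What comes out on the same geometries with the next name on our list? The second single point has a barrier of 15.1 kcal/mol at PBE0-D3(BJ)/def2-SVP//B3LYP-D3(BJ)/def2-SVP in the gas phase, in electronic energy, above the separated molecules, and for the step it has a reaction energy of -82.6 kcal/mol at PBE0-D3(BJ)/def2-SVP//B3LYP-D3(BJ)/def2-SVP in the gas phase, in electronic energy, between the separate, relaxed molecules of the two sides. Set against the starting level, going from B3LYP-D3(BJ)/def2-SVP to PBE0-D3(BJ)/def2-SVP//B3LYP-D3(BJ)/def2-SVP, in electronic energy in the gas phase, moves the barrier, counted from the separated molecules, by 0.3 kcal/mol: the two values count as about the same.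

The third single point brings a barrier of 19.0 kcal/mol at ωB97X-D/def2-SVP//B3LYP-D3(BJ)/def2-SVP in the gas phase, in electronic energy, above the separated molecules. Its figure for the step is a reaction energy of -80.6 kcal/mol at ωB97X-D/def2-SVP//B3LYP-D3(BJ)/def2-SVP in the gas phase, in electronic energy, between the separate, relaxed molecules of the two sides. Once again we write the shift beside it: going from B3LYP-D3(BJ)/def2-SVP to ωB97X-D/def2-SVP//B3LYP-D3(BJ)/def2-SVP, in electronic energy in the gas phase, raises the barrier, counted from the separated molecules, by 4.2 kcal/mol.

One level remains, and its basis set differs from the others. Here we find a barrier of 19.0 kcal/mol at M06-2X/6-31G(d)//B3LYP-D3(BJ)/def2-SVP in the gas phase, in electronic energy, above the separated molecules. The step itself comes out as a reaction energy of -78.4 kcal/mol at M06-2X/6-31G(d)//B3LYP-D3(BJ)/def2-SVP in the gas phase, in electronic energy, between the separate, relaxed molecules of the two sides. The last line on the board reads across from our starting level: going from B3LYP-D3(BJ)/def2-SVP to M06-2X/6-31G(d)//B3LYP-D3(BJ)/def2-SVP, in electronic energy in the gas phase, raises the barrier, counted from the separated molecules, by 4.2 kcal/mol. Outside that comparison, ωB97M-V/def2-TZVP, which benchmarks usually find more accurate, gives this step a barrier of 20.3 kcal/mol and a reaction energy of -73.8 kcal/mol on the same geometries.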